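`CC[n:5]1[n:7][c:6](C(C)C)[o:8][c:1]1=O`

Two bonds have to be broken, C6-O8 and N5-C1, and none has to be made between atoms that start apart; the drawn reaction is `CC[n:5]1[n:7][c:6](C(C)C)[o:8][c:1]1=O>>CC[N-:5][N+:7]#[C:6]C(C)C.O=[C:1]=[O:8]`.

As drawn, from left to right, this step is a loss of carbon dioxide from a 1,3,4-oxadiazol-2(3H)-one to a nitrile imine.

Note to self, read the ring off carefully: the reactant `CC[n:5]1[n:7][c:6](C(C)C)[o:8][c:1]1=O` is a five-membered ring running N5, N7, C6, O8, C1 and back to N5. N5 carries an ethyl group, C6 an isopropyl group, and C1 an exocyclic carbonyl oxygen. N7 has no substituent. The reactant has no formal charges. Breaking C6-O8 and N5-C1 cuts the ring into two fragments. One fragment is C1 with its carbonyl oxygen and O8. In it, C1-O8 rises to a double bond, giving `O=[C:1]=[O:8]`, with C1 between the two oxygens. The other fragment is the open chain N5, N7, C6, drawn as `CC[N-:5][N+:7]#[C:6]C(C)C`. N5 is its terminal nitrogen and has the formal negative charge. N7 stands in the middle with the formal positive charge. C6-N7 is drawn as a triple bond, and C6 ends the chain, bonded to the isopropyl group.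

The geometries are those optimised in the gas phase, and a solvent model enters by single-point energies on them; all barriers rest on electronic energies from B3LYP-D3(BJ)/def2-SVP; a barrier is counted from the reactant at its lowest located minimum. This step has a barrier of 53.5 kcal/mol in the gas phase and one of 48.4 kcal/mol in a conductor-like polarizable continuum model of acetonitrile; that makes a shift of -5.1 kcal/mol. With 111 steps of this class counted, this change of medium moves the barrier by -4.0 kcal/mol in the median; -5.4 kcal/mol to -2.7 kcal/mol covers eight of ten steps; this step belongs to those counted and lies within that span. Where a further step of this class comes in, the estimate of the barrier in the conductor-like model of acetonitrile is the value in the gas phase less 4.0 kcal/mol, the margin being 1.4 kcal/mol (so far does the span reach from its median); the margin is on the shift alone, not on how true the continuum model is. For the step at hand, 53.5 kcal/mol less 4.0 kcal/mol gives 49.5 kcal/mol, beside 48.4 kcal/mol computed in the conductor-like model of acetonitrile, and that leaves 1.1 kcal/mol, inside the margin; the barrier in the gas phase, left as it is, lies 5.1 kcal/mol from the value computed in the conductor-like model of acetonitrile.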